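Which groups sit at the reacting atoms of this step, and which bonds does it change?

Start with the drawing, `C[C@@:2]1(c2ccc(C#N)cc2)[CH2:5][C:9](=O)[O:8]1>>C[C:2](c1ccc(C#N)cc1)=[CH2:5].O=[C:9]=[O:8]`: on the left, C2 bears a methyl group and a phenyl ring with a cyano group at the ring position opposite C2, C5 is a methylene carbon with two hydrogens, and C9 bears a carbonyl oxygen. The step drawn here, read from left to right, is a loss of carbon dioxide from a beta-lactone ([2+2] cycloreversion to an alkene).

The left side is one molecule, a lactone whose ring has four atoms. Within that ring, C2 is bonded to C5, C5 to C9, C9 to O8 and O8 to C2. C2 is also a stereocentre, drawn with a defined configuration. The right side is two separate molecules. The C5-C9 bond breaks, and the C2-O8 bond breaks. The C5-C2 bond rises to a double bond in the alkene on the right, where C2 is the inner carbon, bearing the methyl group and the cyano-substituted phenyl ring, and C5 is the terminal methylene end. As an alkene carbon, C2 has three neighbours and is no stereocentre. The O8-C9 bond rises to a double bond in the second product, carbon dioxide, where C9 stands between O8 and the carbonyl oxygen it bore on the left.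

By reaction energy is meant the difference between the separate, relaxed molecules of the two sides; the comparison is of electronic energies in the gas phase; only the level of the energy changes: the geometries are those of B3LYP-D3(BJ)/def2-SVP. This step's reaction energy reads -9.3 kcal/mol at B3LYP-D3(BJ)/def2-SVP and -15.0 kcal/mol at B3LYP-D3(BJ)/def2-TZVP; the shift is -5.7 kcal/mol. In this class, with 172 steps counted, the median shift is -6.0 kcal/mol and eight of ten fall between -6.7 kcal/mol and -5.1 kcal/mol; among those counted, this step lies inside that span. Given a further step of the class, the class's rule gives its reaction energy at B3LYP-D3(BJ)/def2-TZVP as the one at B3LYP-D3(BJ)/def2-SVP less 6.0 kcal/mol; the margin is 0.9 kcal/mol, as far as that span reaches from the median; that margin is on the change of level alone. This step by the rule: -9.3 kcal/mol less 6.0 kcal/mol comes to -15.3 kcal/mol, against -15.0 kcal/mol at B3LYP-D3(BJ)/def2-TZVP; the difference, 0.3 kcal/mol, is inside the margin.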